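What becomes of the bonds in `[H]/N=[CH:6]/[CH2:8][N:9](N)[NH2:3]>>N[N:9]=[CH2:8].[H]/N=[CH:6]/[NH2:3]`, and where does its barrier stand between two kinds of calculation?

N3-C6 has to be made, and C8-C6 and N9-N3 have to be broken. The steps classed with this one are steps that start from one molecule, taken from a public data set and computed anew; they share one pattern of bonds with it: a carbon-nitrogen bond forms, a carbon-carbon bond breaks, a nitrogen-nitrogen bond breaks and a carbon-nitrogen single bond becomes a double bond. The class takes in which changing bonds share an atom and leaves out all else in a structure; in size the members go up to 9 non-hydrogen atoms.

The reactant is a single open chain. C6 is a carbon with one hydrogen and a double bond to an imine nitrogen, which carries a hydrogen of its own. A single bond joins C6 to C8, a methylene carbon, and C8 is joined to N9. This nitrogen has no hydrogen: besides C8 it bears N3, an amino group, and a second amino group, which puts three nitrogens in a row with N9 in the middle. At the saddle point, N3, C6, C8 and N9 form a ring of four atoms. The step gives two molecules, with C6 in one and C8 in the other. The product with C8 is formaldehyde hydrazone: C8-N9 rises to a double bond, and N9 bears the second amino group. The product with C6 is formamidine, in which C6 now bears N3 as its amino group beside the imine nitrogen.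

Both barriers are electronic energies in the gas phase, counted from the minimum at the reactant end of the path, on geometries from B3LYP-D3(BJ)/def2-SVP. 58.5 kcal/mol at B3LYP-D3(BJ)/def2-SVP, 63.8 kcal/mol at ωB97M-V/def2-TZVP: this step's barrier moves by +5.3 kcal/mol between the two. Of its class 57 steps are computed alike: for them that move has a median of +5.7 kcal/mol, and eight of ten lie between +2.3 kcal/mol and +7.6 kcal/mol: this step lies inside that span. For a next step computed alike expect the barrier at ωB97M-V/def2-TZVP within 3.4 kcal/mol of its barrier at B3LYP-D3(BJ)/def2-SVP plus the class's median: the sum lay that near in eight of ten or more of the steps counted. If nothing is added, this step's barrier at B3LYP-D3(BJ)/def2-SVP is 5.3 kcal/mol off the one at ωB97M-V/def2-TZVP; the class's median added gives a sum of 64.2 kcal/mol, 0.4 kcal/mol away: within the allowance. The 57 steps counted include this step.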